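Start with the bonds you have to make and change in this step: `CC(=O)[N-:6][N+:5](C)=[CH2:4].FC(F)[C:8]#[CH:3]>>CC(=O)[N:6]1[N:5](C)[CH2:4][C:8](C(F)F)=[CH:3]1`. Two bonds form, C4-C8 and N6-C3. Nothing is drawn as breaking outright, and every atom on the left comes back on the right. C4-N5 is drawn double on the left and single on the right, so it drops to a single bond. C8-C3 is drawn triple on the left and double on the right, so it drops to a double bond. As drawn, from left to right, this step is a 1,3-dipolar cycloaddition of an azomethine imine to an alkyne.

Read the two partners atom by atom. In `[CH2:4]=[N+:5](C)[N-:6]C(C)=O` you find a positive formal charge on N5 and a negative formal charge on N6. N5 carries a methyl group and the methylene end C4, and N6 carries the acetyl group. In `[CH:3]#[C:8]C(F)F` you have C8 with the difluoromethyl group and C3 with its hydrogen. Now read the right-hand side, `CC(=O)[N:6]1[CH:3]=[C:8](C(F)F)[CH2:4][N:5]1C`, which holds a five-membered ring. In that drawing the formal charges are gone. You walk round the ring from N6 to N5, on to C4, on to C8, on to C3 and back to N6. The drawing also fixes the direction of addition: C4 goes to the carbon with the difluoromethyl group, and N6 goes to the carbon with the hydrogen.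

Two conventions, and then we walk the path. What follows is electronic energy at B3LYP-D3(BJ)/def2-SVP in the gas phase, with each barrier counted from the complex of the two partners, wherever nothing else is named. By bond order is meant the Wiberg bond order in the IAO basis.

Take the pairs C4-C8 and N6-C3 and keep your eye on them: 3% of the way along the stretch of the path in which the bonds change, the electronic energy at B3LYP-D3(BJ)/def2-SVP in the gas phase lies 4.2 kcal/mol above the complex of the two partners; C4-C8 measures 2.84 Å (bond order 0.05), N6-C3 measures 2.55 Å (0.08).

Where does the transition state lie? The transition state is reached at 37% of the stretch of the path in which the bonds change.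

And how high is it? Here you find a barrier that comes to 7.8 kcal/mol in electronic energy above the complex of the two partners at B3LYP-D3(BJ)/def2-SVP in the gas phase. Beside it stands a barrier that comes to 10.5 kcal/mol in electronic energy above the complex of the two partners at ωB97M-V/def2-TZVP//B3LYP-D3(BJ)/def2-SVP in the gas phase.

How far have the bond changes come at the transition state? Judged by how far the bond changes have come at the transition state, 23% on average (under 40% early, over 60% late), the transition state is early; the per cent of the stretch says where it lies on the way, which is another measure. The path runs in one stage.

Your eye goes back to the same pairs, C4-C8 and N6-C3, once more: 100% of the way along the stretch of the path in which the bonds change, the electronic energy at B3LYP-D3(BJ)/def2-SVP in the gas phase lies 45.0 kcal/mol below the complex of the two partners; C4-C8 measures 1.55 Å (bond order 0.96), N6-C3 measures 1.48 Å (1.05).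

Mind this: the path goes on beyond the point at 100% of that stretch: the energy there is still 19.3 kcal/mol above the minimum at the product end of the path. The calculation gives a reaction energy of -64.3 kcal/mol in electronic energy between the minima at the two ends of the path at B3LYP-D3(BJ)/def2-SVP in the gas phase.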